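How high is the pass between these two molecules and the ring they make? The step as drawn is `CC/[CH:9]=[N+:8](/C)[CH2-:6].COC[N:7]=[CH2:3]>>CC[C@H:9]1[N:8](C)[CH2:6][CH2:3][N:7]1COC`. As drawn, from left to right, this step is a 1,3-dipolar cycloaddition of an azomethine ylide to an imine. Partner A is `[CH2-:6]/[N+:8](C)=[CH:9]\CC`, which bears C6, N8 and C9, and partner B is `[CH2:3]=[N:7]COC`, which bears C3 and N7.

I start by reading the drawing atom by atom. In partner A, N8 carries a positive charge and a methyl group, C9 is double-bonded to N8 and bears an ethyl group, and C6 is a methylene end with the negative charge. In partner B, C3 is a methylene end double-bonded to N7, and N7 bears the methoxymethyl group. Two bonds form, C9-N7 and C6-C3, and they close a five-membered ring of C9, N8, C6, C3 and N7. C9-N8 drops to a single bond, and N7-C3 drops to a single bond. In the product, C9 sits between two nitrogens and keeps its ethyl group.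

How far apart are the new partners at the saddle point? The optimised transition state is exo, its reacting atoms form a ring of five atoms, and it has C9-N7 at 2.59 Å and C6-C3 at 2.23 Å at the transition state. The finished ring has a C9-N7 distance of 1.48 Å at the product end of the path and a C6-C3 distance of 1.55 Å.

Which new bond has come further? For that question, by bond order is meant the Wiberg bond order in the IAO basis, by charge the IAO charge, at B3LYP-D3(BJ)/def2-SVP. The bond order of C6-C3 at the transition state, 0.37, is larger than that of C9-N7, 0.20. C9-N7 has covered 16% of the way to its product bond order at the transition state, and C6-C3 has covered 31% of the way to its product bond order. The two drawn double bonds show C9-N8 with a bond order of 1.41 and N7-C3 with a bond order of 1.60.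

Where does this point lie between reactants and product? On average the two forming bonds stand at 24% of their change in bond order, and the saddle point is early. Does the path stop anywhere on the way? Along the path the bonds change in one stage, with a synchronicity of 0.68 at the transition state.

Which partner hands over charge on the way up? Partner A has given up 0.27 e of charge at the transition state, and partner B has taken up 0.27 e of charge at the transition state.

Now to the energies: energies are given in electronic energy at ωB97X-D/def2-SVP//B3LYP-D3(BJ)/def2-SVP in the gas phase and a barrier is counted from the separated molecules, unless something else is named. What does it cost to bend each partner into shape? The electronic distortion energy of partner A at B3LYP-D3(BJ)/def2-SVP in the gas phase, 8.8 kcal/mol, and that of partner B, 8.5 kcal/mol, are about the same. Against that bill stands an electronic interaction energy of -23.5 kcal/mol between the two distorted partners at the transition state at B3LYP-D3(BJ)/def2-SVP in the gas phase.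

So how high is the pass? From the complex, the calculation has a barrier that comes to 3.0 kcal/mol above the complex of the two partners, in electronic energy at ωB97X-D/def2-SVP//B3LYP-D3(BJ)/def2-SVP in the gas phase. The other starting point gives a barrier that comes to -4.4 kcal/mol above the separated molecules, in electronic energy at ωB97X-D/def2-SVP//B3LYP-D3(BJ)/def2-SVP in the gas phase. One caution: in a basis of this size each partner borrows the other's basis functions once the two are close, which lowers the complex and the transition state by a few kcal/mol against the separated molecules (basis-set superposition). Counted from the separated molecules this barrier is negative: the two first bind to a complex 7.4 kcal/mol below them, and the saddle point still lies below where they started.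

And where does the step end? The ring comes out with a reaction energy of -72.0 kcal/mol between the separate, relaxed molecules of the two sides, in electronic energy at ωB97X-D/def2-SVP//B3LYP-D3(BJ)/def2-SVP in the gas phase. ωB97X-D/def2-SVP puts this step's reaction energy too low: on the same geometries ωB97M-V/def2-TZVP gives -65.6 kcal/mol.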